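For the step `C/[CH:9]=[S+:3]/[O-:5].CC(C)C(=O)[CH:7]=[CH2:2]>>CC(C)C(=O)[C@H:7]1[C@H:9](C)[S:3][O:5][CH2:2]1`, how far along its path does the saddle point lie, how does that go with the reaction energy, and does this step go with its class?

C9-C7 and O5-C2 are the two bonds to be made, C9-S3 and C7-C2 each drops to a single bond, and no bond breaks as drawn. As drawn, from left to right, this step is a 1,3-dipolar cycloaddition of a sulfine (a thiocarbonyl oxide) to an alkene.

The sulfine is `C/[CH:9]=[S+:3]/[O-:5]`. Its reacting atoms are the chain C9, S3 and O5, with a formal plus charge on S3 and a formal minus charge on O5. C9 carries a methyl group and one hydrogen. S3 is bonded to C9 and O5 and carries no other group. O5 is a terminal oxygen, bonded to S3 alone.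

The alkene is `CC(C)C(=O)[CH:7]=[CH2:2]`. C2 is its methylene end, with two hydrogens and no other group. C7 carries one hydrogen and the carbonyl carbon of a ketone, and an isopropyl group sits on that carbonyl carbon. The carbonyl group therefore stands directly next to the reacting atom C7.

C9-C7 joins the methyl-bearing carbon of the sulfine to the ketone-bearing carbon of the alkene. O5-C2 joins the terminal oxygen to the methylene end.

The product is `CC(C)C(=O)[C@H:7]1[C@H:9](C)[S:3][O:5][CH2:2]1`. Its ring has five atoms, in the order C7, C9, S3, O5, C2, and it holds sulfur and oxygen as direct neighbours. S3-O5 is drawn as a single bond on both sides of the arrow, and the product carries no formal charges. The ketone hangs on C7 and the methyl group on C9, so these two neighbouring ring carbons each bear one substituent and one hydrogen, and both are drawn as stereocentres. C2 keeps its two hydrogens and now links C7 to O5. The carbonyl group, the isopropyl group and the methyl group take part in none of the bonds that change.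

At the saddle point the reacting atoms C9, S3, O5, C2 and C7 form a ring of five atoms, and the shape of the transition state is exo, with the ketone's carbonyl group s-trans to the reacting C7-C2 double bond.

A bond's progress is the share made of its change in Wiberg bond order from end to end of the path; the energies, electronic, in the gas phase, at B3LYP-D3(BJ)/def2-SVP, count from the complex of the two partners. 14.0 kcal/mol is the barrier, -31.4 kcal/mol the reaction energy. The saddle point in numbers: C9-C7 2.35 Å (bond order 0.31) and O5-C2 1.98 Å (bond order 0.43). At the saddle point the two forming bonds have come 38% of their way on the mean; its class, 299 steps computed alike, has a median of 37%, with eight of ten from 33% to 39%: this step lies at the upper edge of that span, within a point of its end. Up to a reaction energy of -30.6 kcal/mol, their median, these steps make up the more downhill half, with saddle points at a median of 36%; the other half at 38%: in this class the bonds have come less far at the saddle points of the more downhill steps; this step is of the more downhill half. Taken class by class, 87 classes computed alike: the classes' saddle points lie at a median of 27% in the third with the most downhill median reaction energies (-107.9 kcal/mol to -31.5 kcal/mol), 39% in the middle third, 51% in the third at the uphill end (-9.5 kcal/mol to +39.7 kcal/mol); this step's class, at -30.6 kcal/mol, belongs to the middle third; for related steps textbooks know this direction, the more downhill the earlier the saddle point, as the Hammond postulate. Within 4 points of the median of this step's class: there lie eight of ten or more of its steps, and so much a next step of the class has to allow for; less far the more downhill that next step is. A basis as small as def2-SVP describes oxidised sulfur poorly. On the same geometries the more reliable ωB97M-V/def2-TZVP gives this step a barrier of 21.9 kcal/mol and a reaction energy of -27.0 kcal/mol. At ωB97M-V/def2-TZVP the median reaction energy for this step's class would be about -27 kcal/mol in place of -30.6 kcal/mol.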